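When one cyclic nitrone adds across five different terminal alkynes, which quantity moves along with the barrier from member to member? Note to self: read from the drawings, ask one thing at a time, and leave every judgement to the computed values.

Take the 3-furyl member as the model, drawn as `C1CC[CH:9]=[N+:5]([O-:3])C1.c1cc([C:6]#[CH:4])co1>>c1cc([C:6]2=[CH:4][O:3][N:5]3CCCC[C@@H:9]32)co1`. Start on the left. `C1CC[CH:9]=[N+:5]([O-:3])C1` is a six-membered ring made of N5, C9 and four methylene carbons. C9 is doubly bonded to N5, and N5 carries the formal plus charge. N5 also bears O3, which carries the formal minus charge. The other molecule, `c1cc([C:6]#[CH:4])co1`, ends in a triple bond between C6 and C4. C4 keeps a hydrogen, and C6 holds the group.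

Two bonds form, C9-C6 and O3-C4, and the reacting atoms form a ring of five atoms at the transition state. C9-N5 drops to a single bond, and C6-C4 is drawn double on the right. The product is `[CH:4]1=[C:6](c2ccoc2)[C@H:9]2CCCC[N:5]2[O:3]1`. Its new five-membered ring shares an edge with the old six-membered ring, and the formal charges are gone. Reading across, C6 is now bonded to C9, C4 is bonded to O3, and the group keeps its place on C6. All five members share this scheme, with the same labels on the reacting atoms.

What differs is the group on C6, and it sits directly on a reacting atom, at one end of the new C9-C6 bond. The five alkynes, in the order I keep them, are `C#Cc1ccoc1` for the 3-furyl member, `C#Cc1ccncc1` for the 4-pyridyl member, `C#CCC(=O)OC` for the (methoxycarbonyl)methyl member, `C#Cc1ccco1` for the 2-furyl member and `C#CC1OCCO1` for the 1,3-dioxolan-2-yl member.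

Grouping them as drawn: three hang an unsaturated ring on C6 through a ring carbon, namely the 3-furyl, 4-pyridyl and 2-furyl members. The two furyl members carry the same five-membered ring and differ in the place of attachment. In the 2-furyl member the carbon on C6 is bonded directly to the ring oxygen, and in the 3-furyl member it stands two bonds from that oxygen. The 4-pyridyl member has a six-membered ring, with its nitrogen three bonds from the attached carbon. The remaining two put a saturated carbon on C6. In the 1,3-dioxolan-2-yl member that carbon belongs to a saturated five-membered ring and carries two oxygens. In the (methoxycarbonyl)methyl member it is a methylene in an open chain, bonded to the carbonyl carbon of the ester group.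

Does the split by attached carbon show up in the barriers, and how high are they? Energies are given in electronic energy at ωB97M-V/def2-TZVP//B3LYP-D3(BJ)/def2-SVP in the gas phase and a barrier is counted from the complex of the two partners, unless something else is named. Setting one pair side by side, the barrier in electronic energy above the complex of the two partners at ωB97M-V/def2-TZVP//B3LYP-D3(BJ)/def2-SVP in the gas phase for the 4-pyridyl member, 16.2 kcal/mol, is lower than that for the 3-furyl member, 19.7 kcal/mol. In a second pair, the barrier in electronic energy above the complex of the two partners at ωB97M-V/def2-TZVP//B3LYP-D3(BJ)/def2-SVP in the gas phase for the (methoxycarbonyl)methyl member, 19.1 kcal/mol, is higher than that for the 2-furyl member, 16.4 kcal/mol. That leaves a barrier for the 1,3-dioxolan-2-yl member of 18.1 kcal/mol in electronic energy above the complex of the two partners at ωB97M-V/def2-TZVP//B3LYP-D3(BJ)/def2-SVP in the gas phase. Across the five, the calculation spans a range of 3.5 kcal/mol between the lowest and the highest value of the barrier in electronic energy above the complex of the two partners at ωB97M-V/def2-TZVP//B3LYP-D3(BJ)/def2-SVP in the gas phase in the series.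

Now the two new bonds at the transition state, C9-C6 to begin with. In rising order of the length of C9-C6 at the transition state: the 1,3-dioxolan-2-yl member, 2.26 Å, and the (methoxycarbonyl)methyl member, 2.27 Å, and the 3-furyl member, 2.28 Å, about the same; the 4-pyridyl member, 2.34 Å, and the 2-furyl member, 2.35 Å, about the same. Does the C9-C6 distance at the transition state go along with the barrier?

Among the five members, in every pair that differs in both, the lower barrier in electronic energy above the complex of the two partners at ωB97M-V/def2-TZVP//B3LYP-D3(BJ)/def2-SVP in the gas phase goes with the longer C9-C6 distance at the transition state; in one further pair the barrier differs though that distance does not.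

Next, the other new bond, O3-C4. The optimised structures have O3-C4 at 1.85 Å at the transition state of the 4-pyridyl member, O3-C4 at 1.93 Å at the transition state of the 3-furyl member and O3-C4 at 1.96 Å at the transition state of the 2-furyl member. The remaining two have O3-C4 at 1.99 Å at the transition state of the 1,3-dioxolan-2-yl member and O3-C4 at 2.06 Å at the transition state of the (methoxycarbonyl)methyl member. And does this distance go along with the barrier?

Among the five members, in four of the five pairs that differ in both, the lower barrier in electronic energy above the complex of the two partners at ωB97M-V/def2-TZVP//B3LYP-D3(BJ)/def2-SVP in the gas phase goes with the shorter O3-C4 distance at the transition state, in the other one with the longer; in two further pairs the barrier differs though that distance does not.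

Now the reaction energies. Start with a reaction energy of -39.9 kcal/mol in electronic energy between the minima at the two ends of the path at ωB97M-V/def2-TZVP//B3LYP-D3(BJ)/def2-SVP in the gas phase for the 3-furyl member. Beside it stands a reaction energy of -42.0 kcal/mol in electronic energy between the minima at the two ends of the path at ωB97M-V/def2-TZVP//B3LYP-D3(BJ)/def2-SVP in the gas phase for the 4-pyridyl member. Next comes a reaction energy of -41.2 kcal/mol in electronic energy between the minima at the two ends of the path at ωB97M-V/def2-TZVP//B3LYP-D3(BJ)/def2-SVP in the gas phase for the (methoxycarbonyl)methyl member. The calculation then assigns a reaction energy of -44.1 kcal/mol in electronic energy between the minima at the two ends of the path at ωB97M-V/def2-TZVP//B3LYP-D3(BJ)/def2-SVP in the gas phase for the 2-furyl member. The set is complete with a reaction energy of -42.8 kcal/mol in electronic energy between the minima at the two ends of the path at ωB97M-V/def2-TZVP//B3LYP-D3(BJ)/def2-SVP in the gas phase for the 1,3-dioxolan-2-yl member. Does the reaction energy go along with the barrier here?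

Among the five members, in every pair that differs in both, the lower barrier in electronic energy above the complex of the two partners at ωB97M-V/def2-TZVP//B3LYP-D3(BJ)/def2-SVP in the gas phase goes with the lower reaction energy between the minima at the two ends of the path; in two further pairs the barrier differs though the reaction energy does not.

Bond orders come next: the bond orders are of Wiberg's kind, in the IAO basis, at B3LYP-D3(BJ)/def2-SVP. How far have the two forming bonds come at the saddle point? The transition state is early in all five members. In figures, the two forming bonds have made 34% of their change in bond order on average at the transition state of the 3-furyl member, and the two forming bonds have made 34% of their change in bond order on average at the transition state of the 4-pyridyl member. Turning to the ester-bearing chain and the 2-furyl ring, the two forming bonds have made 31% of their change in bond order on average at the transition state of the (methoxycarbonyl)methyl member, and the two forming bonds have made 31% of their change in bond order on average at the transition state of the 2-furyl member. For the saturated ring, the two forming bonds have made 33% of their change in bond order on average at the transition state of the 1,3-dioxolan-2-yl member.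

Last question for these notes: how evenly do the two bonds change? In rising order of the synchronicity at the transition state: the 4-pyridyl member, 0.78; the 3-furyl member, 0.89, and the 2-furyl member, 0.90, about the same; the 1,3-dioxolan-2-yl member, 0.97, and the (methoxycarbonyl)methyl member, 0.99, about the same. Two members have a particular fact to record here: at the transition state of the (methoxycarbonyl)methyl member, C9-C6 and O3-C4 are about equally far along, and at the transition state of the 1,3-dioxolan-2-yl member, O3-C4 and C9-C6 are about equally far along.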